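In `C/[N:8]=[N+:4](\C)[N-:1]c1cccc(F)c1.[CH:3]#[CH:2]>>C[N:8]1[N:4](C)[N:1](c2cccc(F)c2)[CH:2]=[CH:3]1`, the bonds that have to be made are N8-C3 and N1-C2. As drawn, from left to right, this step is a 1,3-dipolar cycloaddition of an azimine to an alkyne. The left side holds two molecules. The azimine is an open chain of three nitrogen atoms, N8, N4 and N1. N8 carries a methyl group and is joined to N4 by a double bond. N4 carries the second methyl group and the formal positive charge. N1 carries the formal negative charge and a phenyl ring, on which a fluorine atom stands meta to the carbon bonded to N1. The alkyne is acetylene, with C3 and C2 joined by a triple bond and one hydrogen on each carbon. The right side holds a single molecule, a five-membered ring of N8, N4, N1, C2 and C3 that bears no formal charges. In this ring N8-N4 drops to a single bond, and C3-C2 is a double bond. No pair of atoms joined on the left is wholly parted on the right: the changes at N8-N4 and C3-C2 are changes of bond order alone. By reaction energy is meant the difference between the separate, relaxed molecules of the two sides; both levels are run on one set of geometries, from B3LYP-D3(BJ)/def2-SVP; the comparison is of electronic energies in the gas phase. The reaction energy of this step is -51.0 kcal/mol at B3LYP/def2-SVP, -57.3 kcal/mol at B3LYP-D3(BJ)/def2-SVP; the shift is -6.3 kcal/mol. Within the class, over 413 counted steps, the shift has its median at -8.1 kcal/mol; -9.8 kcal/mol to -6.8 kcal/mol holds eight of ten; this step, one of those counted, lies over that span. With a further step of this class in hand, the reaction energy at B3LYP-D3(BJ)/def2-SVP is estimated as the one at B3LYP/def2-SVP less 8.1 kcal/mol, usually to within 1.7 kcal/mol, that span's farthest reach from its median; the margin is on the shift between the two levels alone, not on how accurate either level is. For this step the rule yields -51.0 kcal/mol less 8.1 kcal/mol, that is -59.1 kcal/mol, against -57.3 kcal/mol at B3LYP-D3(BJ)/def2-SVP; the difference, 1.8 kcal/mol, is outside the margin.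

How often such an estimate holds was counted on some computed cases of the class; for further cases it may hold less often.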